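Student: Here is the step: `CO[CH:9](OC)[C:3](=[O:6])[N-:2][N+:7](C)(C)C>>CO[CH:9](OC)[N:2]=[C:3]=[O:6].C[N:7](C)C`. What happens in it, how high is the barrier, and what does the transition state look like?

Tutor: Seeing only these structures, the forecaster pictured one concerted shift, in which C9 would pass from C3 to N2 while N7 would leave as trimethylamine. As drawn, from left to right, this step is a Curtius-type rearrangement of an N-acyl aminimide, the carbon group passing from the acyl carbon to nitrogen as the tertiary amine leaves.

Look at what is drawn, and the thought is easy to follow. C3 is a carbonyl carbon, bonded to O6, to N2 and to C9. N2 carries the negative charge and N7 the positive one, and N7 bears three methyl groups. C9 bears two methoxy groups and a hydrogen. Three bonds are marked for change: C9-N2 forms, while C9-C3 and N2-N7 break. C3-N2 rises to a double bond, which gives the isocyanate group of the product.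

Now for the height of the barrier, as reasoned from the structures alone. The forecaster argued that the lone pairs of the methoxy groups should stabilise positive character on C9 during its transit. It reasoned that C9 would therefore migrate more readily than a plain alkyl group. It also thought that the amine would be an excellent leaving group, and that the reactant would already be high in energy. The forecaster expected a real cost for stretching C9-C3 and N2-N7 at once. It judged that this cost would be set against those advantages, and that the balance would give its figure for the barrier.

The same reasoning reached the geometry. The forecaster pictured C9 in mid-transit at the saddle point. It expected C9-C3 to be stretched but not gone, and it expected the forming C9-N2 bond to be still longer. Such a balance should mean a central transition state, resembling neither end of the step.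

Let us turn to the calculation and begin with the reactant, whose optimised structure has a C9-C3 distance of 1.55 Å at the reactant end of the path and an N2-N7 distance of 1.47 Å. The path has a single stage, and its saddle point has a single imaginary frequency of 483i cm-1. The bond that C9 must give up stands there with a C9-C3 distance of 1.89 Å at the transition state. The forecast of 1.88 Å for C9-C3 came out 0.01 Å too short, which counts as a hit. Take the new bond next, with a C9-N2 distance of 2.30 Å. The forecast of 2.05 Å for C9-N2 came out 0.25 Å too short. The departing amine nitrogen completes the geometry, with an N2-N7 distance of 2.12 Å.

Lengths alone leave open how far each bond has come, and for that we turn to bond orders. The bond orders are of Wiberg's kind, in the IAO basis and the charges are IAO charges, at B3LYP-D3(BJ)/def2-SVP. The three bonds that form or break have a bond order of 0.46 for C9-C3 at the transition state, a bond order of 0.30 for N2-N7 and a bond order of 0.14 for C9-N2. Around C3 the calculation has a bond order of 1.81 for C3-N2 and a bond order of 1.61 for C3-O6.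

Now express those orders as progress along each bond. For the carbon that migrates, C9-C3 has covered 49% of the way to its product bond order. For the leaving group, N2-N7 has covered 69% of the way to its product bond order. At the receiving end, C9-N2 has covered 14% of the way to its product bond order.

The charges on the two nitrogens are worth a look as well. N7 carries 0.17 e on N7 at the reactant end of the path and then -0.08 e on N7 at the transition state. N2 carries -0.47 e on N2 at the reactant end of the path and then -0.38 e on N2 at the transition state.

Back to the three bonds as a group. On average the three forming and breaking bonds stand at 44% of their change in bond order. The blind forecast that the transition state would be central holds: this is a central transition state.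

That leaves your question about height, so the energies come last. The level is ωB97M-V/def2-TZVP//B3LYP-D3(BJ)/def2-SVP in the gas phase and the energies are given in free energy (low modes after Grimme, 1 atm), unless something else is named; a barrier is counted from the minimum at the reactant end of the path. Over the whole step the calculation gives a -35.8 kcal/mol reaction energy in free energy (low modes after Grimme, 1 atm) between the minima at the two ends of the path at ωB97M-V/def2-TZVP//B3LYP-D3(BJ)/def2-SVP in the gas phase. As for the climb to the saddle point, the barrier in free energy (low modes after Grimme, 1 atm) above the minimum at the reactant end of the path in the gas phase, always with the saddle point and the minima on both sides as optimised at B3LYP-D3(BJ)/def2-SVP, comes to 21.1 kcal/mol at B3LYP-D3(BJ)/def2-SVP, 29.1 kcal/mol at M06-2X/6-311+G(d,p), 26.5 kcal/mol at PBE0-D3(BJ)/def2-SVP, 29.5 kcal/mol at ωB97X-D/def2-SVP and 29.1 kcal/mol at ωB97M-V/def2-TZVP. The blind forecast of 27.0 kcal/mol for the barrier in free energy (low modes after Grimme, 1 atm) above the minimum at the reactant end of the path at ωB97M-V/def2-TZVP//B3LYP-D3(BJ)/def2-SVP in the gas phase came out 2.1 kcal/mol too low.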